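`CS[C:2](=[S:5])[O:9][c:1]1ccccc1-c1ccc(Br)cc1>>CS[C:2]([S:5][c:1]1ccccc1-c1ccc(Br)cc1)=[O:9]`

`CS[C:2](=[S:5])[O:9][c:1]1ccccc1-c1ccco1>>CS[C:2]([S:5][c:1]1ccccc1-c1ccco1)=[O:9]`

Each of the two reactions drawn here, read from left to right, is a 1,3 shift of an aryl group from oxygen to sulfur in O-aryl thiono compounds.

Both reactions share one reacting core: a benzene ring whose carbon C1 carries O9, with O9 linking that ring to the thiocarbonyl carbon C2. C2 bears the double-bonded sulfur S5 and a methylthio group, and this methylthio group stands on C2 unchanged on both sides of the arrow. In both reactions the bond C1-S5 forms and the bond C1-O9 breaks, so the benzene ring ends up bound through C1 to S5. In the same step O9-C2 rises to a double bond and C2-S5 drops to a single bond. The one group that differs sits on the ring carbon next to C1, and it holds none of the labelled atoms. In the 4-bromophenyl member this group is a second benzene ring, with bromine on the carbon opposite its link to the first ring. In the 2-furyl member it is a five-membered furan ring, joined through the carbon adjacent to its ring oxygen. The link between this group and the central ring is drawn alike in reactant and product. Each product has C2 as a carbonyl carbon, double-bonded to O9 and single-bonded to the methylthio sulfur and to S5, and S5 now bridges C2 and the substituted benzene ring.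

The two barriers have the same kind of zero: the reactant at its lowest located minimum; the barriers are given at B3LYP-D3(BJ)/def2-SVP, in the gas phase, all of them; the geometries come from B3LYP-D3(BJ)/def2-SVP for both kinds of energy, the harmonic frequencies from the same level; two barriers that lie 1.0 kcal/mol or less apart count as too close to call; for the free energies every molecule counts as an ideal gas at 1 atm and 298.15 K. In electronic energy the calculation gives 40.8 kcal/mol for the 4-bromophenyl member and 42.0 kcal/mol for the 2-furyl member; between the two lies a gap of 1.2 kcal/mol, the 4-bromophenyl member being the lower. The barriers in free energy are 39.4 kcal/mol for the 4-bromophenyl member and 40.1 kcal/mol for the 2-furyl member: the two lie 0.7 kcal/mol apart, too close to call. The 4-bromophenyl member's barrier moves by -1.4 kcal/mol from electronic energy to free energy, the 2-furyl member's by -1.9 kcal/mol; the 2-furyl member's barrier less the 4-bromophenyl member's makes a gap of +1.2 kcal/mol before the change and of +0.7 kcal/mol after, a move of 0.5 kcal/mol. For the 160 pairs counted in this class, which 145 reactions make up, a barrier's move has a median size of 1.4 kcal/mol, a gap's move one of 0.3 kcal/mol, and eight of ten gaps move by no more than 0.5 kcal/mol; where the gap is called in electronic energy, in 41 pairs, the order holds in free energy in 29, turns in none and is too close to call in 12; the class's count takes in this pair too. For a further pair of this class, the gap in electronic energy carries over to free energy as it is, within 0.5 kcal/mol in eight cases of ten; the barriers themselves move at least twice as far: 1.4 kcal/mol in the median against 0.3 kcal/mol; these numbers are on the change of the kind of energy alone, not on how true the harmonic treatment is. With 0.5 kcal/mol, the move of this pair's gap lies within the allowance of 0.5 kcal/mol; the pair's order, called in electronic energy, comes too close to call in free energy.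

How often such an estimate holds was counted on some computed cases of the class; for further cases it may hold less often.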